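What does it cost to carry a four-membered ring through the step `CC(=O)[C:6]1=[CH:2][C:4](=O)[C@@H:7]1C>>CC(=O)/[C:6]([CH:2]=[C:4]=O)=[CH:7]\C`? As drawn, from left to right, this step is an electrocyclic ring opening of a cyclobutenone to a vinylketene.

Reading the reactant atom by atom, the ring is made of C6, C2, C4 and C7. C4 is the ring carbonyl carbon, C2 carries a hydrogen, C6 carries an acetyl group, and C7 carries a methyl group and a hydrogen. The methyl-bearing carbon C7 is therefore bonded directly to the carbonyl carbon C4, and that is the link that goes: C4-C7 breaks, and no new bond forms between separate atoms. The remaining changes are changes of drawn order within the same skeleton. C4-C2 rises to a double bond, C6-C7 rises to a double bond, and C2-C6 drops to a single bond.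

The charges are IAO charges and the bond orders are of Wiberg's kind, in the IAO basis, at B3LYP-D3(BJ)/def2-SVP. Two matters are open at the saddle point: how long is the breaking bond there, and how far have it and the three other ring bonds moved? The calculation has C4-C7 at 1.57 Å at the reactant end of the path, and then C4-C7 at 2.08 Å at the transition state. The optimised saddle point has a single imaginary frequency of 613i cm-1. At this structure we find C4-C7 with a bond order of 0.44 at the transition state, and C4-C7 has made 55% of its change in bond order. The other ring bonds stand as C4-C2 with a bond order of 1.33, C6-C7 with a bond order of 1.28 and C2-C6 with a bond order of 1.39. Where does this point lie between the two ends? This is a central transition state.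

Does the charge on the two parting carbons shift on the way there? The ring starts with a charge of 0.38 e on C4 at the reactant end of the path and a charge of -0.14 e on C7. The saddle point carries a charge of 0.38 e on C4 at the transition state and a charge of -0.16 e on C7.

Now the energy. Unless something else is named, barriers are counted from the minimum at the reactant end of the path and given in electronic energy, in the gas phase, at ωB97M-V/def2-TZVP//B3LYP-D3(BJ)/def2-SVP. Along this route, the path runs in one stage. The climb to the saddle point comes out as a 28.4 kcal/mol barrier in electronic energy above the minimum at the reactant end of the path at ωB97M-V/def2-TZVP//B3LYP-D3(BJ)/def2-SVP in the gas phase. Where does the step end? For the open-chain structure, the calculation has a reaction energy that comes to 0.1 kcal/mol in electronic energy between the minima at the two ends of the path at ωB97M-V/def2-TZVP//B3LYP-D3(BJ)/def2-SVP in the gas phase.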